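Question: how does the imine `[H]/[N:4]=C(/C)C=C` add its nitrogen-hydrogen bond across dinitrogen `[N:1]#[N:3]` to give `[H]/N=N\N=C(/C)C=C`, where on the path does the saddle point lie, and how high is it?

Read the drawn structures to begin with. N4 is the imine nitrogen; it carries H4 and is doubly bonded to a carbon that bears a methyl group and a vinyl group. The other partner consists of N1 and N3 alone, joined by a triple bond, with no substituent on either atom. In the product N4 is bonded to N1, and the former H4 sits on N3. The labelled reaction is `C=C/C(C)=[N:4]\[H].[N:1]#[N:3]>>C=C/C(C)=[N:4]/[N:1]=[N:3]\[H]`. So N4-N1 forms, N3-H4 forms, and N4-H4 breaks. The triple bond between the two nitrogen atoms of the second partner is drawn as a double bond in the product. The reacting atoms N4, N1, N3 and H4 close a ring of four atoms at the transition state.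

What would one expect from these structures alone? The forecaster reasoned that the triple bond is apolar and offers the lone pair of N4 no good place to attack. It thought that the methyl and vinyl groups could ease the cost only slightly, so the barrier should exceed that of ordinary polar additions. The forecaster judged the product to be costly in energy, since a very strong triple bond would be traded for bonds of ordinary strength. From this it inferred that the transition state should come late. The forecaster argued that N4 would have to build bonding to N1 before N3 could accept H4. The hydrogen shift was therefore expected to trail, and the forecaster pictured a path in two stages.

Now follow the path. Two conventions are needed: unless something else is named, an energy here is an electronic energy at B3LYP-D3(BJ)/def2-SVP in the gas phase, and a barrier is counted from the complex of the two partners; and the bond orders are of Wiberg's kind, in the IAO basis.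

Where does the top of the path lie? In the calculation, the transition state lies at 39% of the stretch of the path in which the bonds change. Its height comes out as an 83.9 kcal/mol barrier in electronic energy above the complex of the two partners at B3LYP-D3(BJ)/def2-SVP in the gas phase. A second level, applied to the same geometry, gives a 94.6 kcal/mol barrier in electronic energy above the complex of the two partners at ωB97M-V/def2-TZVP//B3LYP-D3(BJ)/def2-SVP in the gas phase. On that height, the blind forecast of 65.0 kcal/mol for the barrier in electronic energy above the complex of the two partners at B3LYP-D3(BJ)/def2-SVP in the gas phase came out 18.9 kcal/mol too low.

Just past the top, look at where H4 stands between its two nitrogen atoms and at the distance across the ring from N4 to N1: 50% into the stretch of the path in which the bonds change, the electronic energy at B3LYP-D3(BJ)/def2-SVP in the gas phase stands at 82.6 kcal/mol above the complex of the two partners; N3-H4 is 1.10 Å long (bond order 0.72), N4-N1 is 1.92 Å long (0.67), N4-H4 is 1.81 Å long (0.18).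

What remains to be looked at is the heavy-atom contact and the energy at the product end. There, 99% into that stretch the energy stands at 65.6 kcal/mol; N3-H4 is 1.05 Å long (bond order 0.85), N4-N1 is 1.53 Å long (0.96), N4-H4 is 2.03 Å long (0.06).

Do the two bonds to hydrogen change jointly or in turn? The computed path shows that along the path N4-H4 and N3-H4 change together. As for the heavy-atom bond against the bond that gives up H4, the blind forecast that N4-N1 would change before N4-H4 along the path has the numbers leaning against it: the bond orders just past the top put N4-H4 ahead, though the lead is not wide enough on every measure for a firm call. The forecast that the path would run in two stages does not hold: the path has a single stage. Concerning the position of the saddle point, the forecast that the transition state would be late holds: judged by how far the bond changes have come, the transition state is late.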